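Student: How high is the barrier for closing `C=CC=C(N)N` to `NC1(N)C=CC1`, and what does the transition state look like?

Tutor: Let us begin with a forecaster who had only the drawn structures. The forecaster pictured a four-electron ring closure in which the two ends of the carbon chain would have to twist toward each other. The forecaster reasoned that a closure to a four-membered ring should cost a great deal, because two conjugated double bonds would be exchanged for one isolated double bond in a small ring. The forecaster argued that the two amino groups on the chain end should add to the cost. In the forecaster's view their lone pairs would be conjugated with the diene in the open form, and that donation would be lost once their carbon became saturated. The forecaster concluded that the reaction should run upward in energy, and it reasoned that the transition state should therefore be displaced toward the ring. From that it expected a shortened separation between the joining carbons and a barrier above that of the unsubstituted closure.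

Now read the structures yourself in `N[C:3](N)=[CH:8][CH:7]=[CH2:4]>>N[C:3]1(N)[CH2:4][CH:7]=[CH:8]1`. C3 carries both amino groups, and C4 is the methylene end. C3-C4 forms, and with C8 and C7 the reacting atoms make a ring of four. C3-C8 drops to a single bond, C8-C7 rises to a double bond, and C7-C4 drops to a single bond.

On the course of the path, the path runs in one stage. At its top the calculation gives a C3-C4 distance of 2.20 Å at the transition state, and at the far end it gives a C3-C4 distance of 1.59 Å at the product end of the path. To judge how the bonds stand we need a convention: the charges are IAO charges and the bond orders are of Wiberg's kind, in the IAO basis, at B3LYP-D3(BJ)/def2-SVP. The calculation then gives a bond order of 0.48 for C3-C4 at the transition state and a bond order of 1.17 for C3-C8. For the other two bonds of the ring it gives a bond order of 1.66 for C8-C7 and a bond order of 1.30 for C7-C4. As a measure of progress, C3-C4 has made 47% of its change in bond order. The charges on the joining carbons come out as 0.25 e on C3 at the reactant end of the path and -0.36 e on C4. At the top of the path they are 0.26 e on C3 at the transition state and -0.39 e on C4.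

Now the energies, again with a convention: energies are given in electronic energy at ωB97M-V/def2-TZVP//B3LYP-D3(BJ)/def2-SVP in the gas phase, unless something else is named, and a barrier is counted from the minimum at the reactant end of the path. For the climb, on this one geometry the barrier in electronic energy above the minimum at the reactant end of the path in the gas phase comes to 48.5 kcal/mol at B3LYP-D3(BJ)/def2-SVP, 49.2 kcal/mol at M06-2X/def2-TZVP and 47.7 kcal/mol at ωB97M-V/def2-TZVP. Across the whole step the calculation gives a reaction energy of 16.4 kcal/mol in electronic energy between the minima at the two ends of the path at ωB97M-V/def2-TZVP//B3LYP-D3(BJ)/def2-SVP in the gas phase.

That leaves the guesses, one by one. On the height: the blind forecast of 48.0 kcal/mol for the barrier in electronic energy above the minimum at the reactant end of the path at ωB97M-V/def2-TZVP//B3LYP-D3(BJ)/def2-SVP in the gas phase came out 0.3 kcal/mol too high, which counts as a hit. On the new bond: the blind forecast of 2.08 Å for C3-C4 at the transition state came out 0.12 Å too short, which counts as a hit. On the place of the transition state along the path: the blind forecast that the transition state would be late does not hold: this is a central transition state.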